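The question is which bonds change in the step `Fc1ccc(-[c:8]2ccc[c:1]([O:4][CH2:3][CH:5]=[CH2:9])[cH:10]2)cc1>>Fc1ccc([C:8]2=CC=C[C:1](=[O:4])[C@@H:10]2[CH2:9][CH:5]=[CH2:3])cc1` and how high its barrier is.

C10-C9 forms and O4-C3 breaks. As drawn, the reactant is an aryl allyl ether: O4 joins the ring carbon C1 to the methylene carbon C3, C3 is bonded to the methine carbon C5, and C5 carries a double bond to the terminal methylene carbon C9. The same ring bears a para-fluorophenyl group on C8, and C10, a ring carbon with one hydrogen, stands between C1 and C8. The atoms C10, C1, O4, C3, C5 and C9 thus make a chain of six, and the new bond joins its two ends.

The allyl unit ends up attached the other way round: C9 is now bonded to the ring at C10, and C3 is the terminal methylene carbon. The remaining bonds are settled in the same step. C3-C5 rises to a double bond, and C5-C9 drops to a single bond. C1-O4 rises to a double bond, which makes C1 a carbonyl carbon. In the ring, C10-C1 drops to a single bond, and C8-C10 drops to a single bond. C10 keeps its hydrogen and, with C9 attached, is a tetrahedral carbon.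

The product `[CH2:3]=[CH:5][CH2:9][C@H:10]1[C:1](=[O:4])C=CC=[C:8]1c1ccc(F)cc1` is thus a cyclohexadienone, with the carbonyl group at C1 and two carbon-carbon double bonds in the six-membered ring, one of them at C8. The ring that bore O4 is no longer a benzene ring, while the fluorophenyl group stands on C8 on both sides of the arrow.

At the saddle point, six of the seven labelled atoms form a ring, namely C10, C1, O4, C3, C5 and C9, and its shape is a boat. C8 lies outside that ring, and so does the C8-C10 bond. What remains is the height of the barrier.

Energies are electronic, at B3LYP-D3(BJ)/def2-SVP; the barrier is counted from the minimum at the reactant end of the path; each number in a solvent rests on single points at the gas-phase geometries and is set against the gas phase; 0.5 kcal/mol or less counts as about the same. The calculation gives this step a barrier of 37.4 kcal/mol in the gas phase. For acetonitrile, the conductor-like model lowers the barrier by 2.4 kcal/mol; SMD lowers it by 1.8 kcal/mol. For toluene, the conductor-like model lowers the barrier by 1.3 kcal/mol; SMD lowers it by 0.7 kcal/mol. Acetonitrile leaves the barrier 1.1 kcal/mol below where toluene leaves it, both in the conductor-like model. Charges are IAO charges. The labelled atoms are the ring carbons C1, C8 and C10, the oxygen O4 and the allyl carbons C3, C5 and C9, and at them C10-C9 forms, O4-C3 breaks, C1-O4 rises to a double bond, C3-C5 rises to a double bond, C5-C9 drops to a single bond, C10-C1 drops to a single bond and C8-C10 drops to a single bond. At the transition state the labelled atoms bear 0.22 e more charge, signs aside, than at the reactant end of the path. In every 100 steps computed alike whose labelled atoms bear over 0.10 e more charge, signs aside, at the transition state, acetonitrile in the conductor-like model lowers the barrier in 64, raises it in 16 and leaves it about the same in 20: this step belongs to the 64 with the lower barrier; in SMD acetonitrile lowers this step's barrier.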